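This case is best approached from the partners as drawn. In `[CH2:8]=[S+:4][O-:6]` the reacting carbon C8 is a methylene end, doubly bonded to S4. S4 carries a formal positive charge and is singly bonded to O6, which carries a formal negative charge. C8 and O6 are the two termini of a three-atom chain, with S4 between them. In `N#CC[C:9]#[CH:2]` the terminal alkyne carbon C2 bears one hydrogen. Its neighbour C9 bears a methylene group, and that methylene carries the cyano group. The cyano group stands one carbon away from the alkyne, not on it.

The step reads `[CH2:8]=[S+:4][O-:6].N#CC[C:9]#[CH:2]>>N#CC[C:9]1=[CH:2][CH2:8][S:4][O:6]1`. The step drawn here, read from left to right, is a 1,3-dipolar cycloaddition of a sulfine (a thiocarbonyl oxide) to an alkyne.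

Two new bonds form, C8-C2 and O6-C9. The drawn product holds a five-membered ring of C9, C2, C8, S4 and O6. C2-C9 drops to a double bond, and C8-S4 drops to a single bond. S4 and O6 carry no formal charge in the product, and C9 still bears the methylene group with its cyano group.

The drawing stops at connectivity, and positions and energies along the path have to come from the calculation. What follows is electronic energy at B3LYP-D3(BJ)/def2-SVP in the gas phase, with each barrier counted from the complex of the two partners, wherever nothing else is named. Charges are IAO charges and bond orders are Wiberg bond orders in the IAO basis. The path has a single stage.

Where does the transition state lie on that path? The transition state comes at 34% of the stretch of the path in which the bonds change. How far have the two forming bonds come at the transition state? The two forming bonds have made 30% of their change in bond order at the transition state, on average: by that measure (under 40% early, over 60% late) it is early; where it lies on the way, in per cent of the stretch, is another measure. The atoms to look at there are C8 and C2, then O6 and C9. The point at 34% of the stretch of the path in which the bonds change has an electronic energy at B3LYP-D3(BJ)/def2-SVP in the gas phase of 18.3 kcal/mol above the complex of the two partners, with 2.15 Å for C8-C2 (bond order 0.38), 2.27 Å for O6-C9 (0.24).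

How high is the barrier? The climb comes out as an 18.3 kcal/mol barrier in electronic energy above the complex of the two partners at B3LYP-D3(BJ)/def2-SVP in the gas phase. Beside it stands a 25.1 kcal/mol barrier in electronic energy above the complex of the two partners at ωB97M-V/def2-TZVP//B3LYP-D3(BJ)/def2-SVP in the gas phase.

Then C8 and C2, and O6 and C9, are again the atoms to look at. The point at 76% of the stretch of the path in which the bonds change has an electronic energy at B3LYP-D3(BJ)/def2-SVP in the gas phase of 17.0 kcal/mol below the complex of the two partners, with 1.62 Å for C8-C2 (bond order 0.95), 1.82 Å for O6-C9 (0.75). The path goes on beyond the point at 76% of that stretch: the energy there is still 43.3 kcal/mol above the minimum at the product end of the path. The calculation gives a -60.3 kcal/mol reaction energy in electronic energy between the minima at the two ends of the path at B3LYP-D3(BJ)/def2-SVP in the gas phase. A basis as small as def2-SVP describes oxidised sulfur poorly. This step's reaction energy is better taken from ωB97M-V/def2-TZVP, which on the same geometries gives -50.3 kcal/mol.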